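What has to happen to the bonds in `C[CH:5](O)[C:4]1=[N:9]C=C(N)C1>>C[CH:5](O)[N+:9]1=[C-:4]CC(N)=C1`, and what does the calculation give for the barrier of this step?

Two bonds have to change: C5-N9 forms and C5-C4 breaks. Sorted by what happens to the bonds, this step stands with steps that start from one molecule, from two public data sets, recomputed at one level, in which likewise a carbon-nitrogen bond forms and a carbon-carbon bond breaks. For the class it counts which bonds change and which of them share an atom, nothing else in the molecule; no member has more than 10 non-hydrogen atoms.

Let us read the reactant from its drawing. It is a five-membered ring of four carbons and one nitrogen, and it carries no formal charges. C4 and N9 are neighbours in that ring, joined by a double bond. From N9 the ring runs on to a carbon with one hydrogen, which is double-bonded to a carbon bearing an amino group. That carbon is joined to a methylene carbon, and the methylene carbon closes the ring at C4. Outside the ring, C4 carries C5, and C5 bears a hydroxyl group, a methyl group and one hydrogen. N9 has only its ring bonds in the reactant. In the product, the new bond C5-N9 places that hydroxyl-bearing carbon on the nitrogen, and N9 bears a formal positive charge. C4 now has no substituent outside the ring and bears a formal negative charge.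

Both barriers count from the minimum at the reactant end of the path, at B3LYP-D3(BJ)/def2-SVP in the gas phase, with geometries and harmonic frequencies of that level; in this class one molecule passes through the saddle point. To the electronic barrier is added the change in zero-point energy, the energy that a molecule's vibrations keep even at absolute zero. A correction of -2.0 kcal/mol leads from this step's barrier of 88.3 kcal/mol in electronic energy to 86.3 kcal/mol with zero-point energy. Four in five of 250 counted steps of the class show a correction from -3.1 kcal/mol to -1.7 kcal/mol, median -2.1 kcal/mol; this step's correction lies inside that range. The rule to carry over: electronic barrier less 2.1 kcal/mol gives the barrier with zero-point energy, within 1.0 kcal/mol for at least four in five counted steps. The rule's answer for this step is 86.2 kcal/mol, the calculated barrier 86.3 kcal/mol; they part by 0.1 kcal/mol: inside the margin.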